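Reading this as a synthetic chemist, I start with what the forecaster had on the desk: the drawn structures, the bonds that change and the question asked, but no number from the calculation.

The reaction as drawn is `C[C:3](=[O:4])[O:7][C@@H:5]1[C@@H]([C@@H](CSCCCC)O[C@H:1]1n1c(=O)[nH]c(=O)c(c1)F)O>>c1(=O)[nH]c(=O)c(cn1[C:1]1=[CH:5][C@@H]([C@H](O1)CSCCCC)O)F.[OH:4][C:3](=[O:7])C`.

This is a loss of acetic acid from an acetate.

The reactant holds a five-membered ring with one oxygen in it. C1 is bonded to that ring oxygen, to a nitrogen of the fluorouracil base and to H1. Its neighbour C5 carries the acetate through O7. C3 is the acetate's carbonyl carbon, and O4 is its carbonyl oxygen. Reading across to the products, O4-H1 forms, C5-O7 breaks and C1-H1 breaks. C1-C5 becomes a double bond, O7-C3 rises to a double bond, and C3-O4 becomes a single bond.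

The forecaster argued that the acetate's carbonyl oxygen could reach the hydrogen on C1 through a cyclic arrangement. The forecaster assumed that the ring could flatten at small cost to line up the two breaking bonds. The carbon-oxygen bond was thought to stretch well ahead of the hydrogen transfer. That stretch should leave C5 with some cationic character and the departing acetate with some anionic character. The forecaster reasoned that electron-poor neighbours around C5 should raise the barrier slightly. It reasoned that a more acidic H1 and a new double bond conjugated with the oxygen and nitrogen lone pairs should offset much of that penalty. Some cost should remain for placing a double bond inside the ring. The forecaster guessed one figure for the barrier. The forecaster concluded that C5-O7 would be largely broken at the saddle point. It expected C1-H1 to be substantially stretched, with the hydrogen roughly central in its transfer.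

Now for the calculation itself.

The source of both energies and geometries is a neural network potential named OrbMol v2. The potential was fitted to ωB97M-V in def2-TZVPD. Each electronic energy carries a correction from a small network taught on related steps at the potential's target DFT level.

Gas-phase electronic energy is meant, counted from the minimum at the start of the path.

Comparing the two sides of the step gives a 4.2 kcal/mol reaction energy between the minima at either end, with the products together as one complex. For the height of the step, the calculation arrives at a barrier that comes to 53.8 kcal/mol. The barrier belongs to a single starting conformer.

The blind forecast of 45.0 kcal/mol for the barrier lay 8.8 kcal/mol too low.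

Next comes the structure at the top of that climb. GFN2-xTB supplied the bond orders, of Wiberg's kind. Within the acetate and the ring, the saddle point has C3-O4 with a bond order of 1.40 in the transition structure, O7-C3 with a bond order of 1.48 and C1-C5 with a bond order of 1.32. The three bonds that form or break appear as O4-H1 with a bond order of 0.42, C1-H1 with a bond order of 0.41 and C5-O7 with a bond order of 0.28.

The lengths come next, and the new bond to hydrogen is the place to begin. The computed saddle point shows O4-H1 measuring 1.26 Å at the saddle, and the other side of the step has O4-H1 measuring 0.97 Å at the path's product end.

For the bond to the leaving oxygen, the reactant has C5-O7 of length 1.44 Å at the start of the path, and the saddle point has C5-O7 of length 2.03 Å at the saddle.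

The forecast of 2.02 Å for C5-O7 turned out 0.01 Å too short.

At the carbon that gives up its hydrogen, the reactant shows C1-H1 measuring 1.09 Å at the reactant end, and the saddle point shows C1-H1 measuring 1.35 Å at the transition state.

The guess of 1.30 Å for C1-H1 ended up 0.05 Å too short. The electronic energies contain no zero-point energy, while a hydrogen moves in this step. The drawing leaves out a hydrogen bond from a hydroxyl hydrogen to O7, present at all three points.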